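One drawing is all I have: `C[C@@H](O)[C@H]1C(=O)N2C(C(=O)O)=C(S[C@H]3C[C@@H](c4cc(CO)on4)[N@@H+:3]([C@:7](Oc4ccccc4)(OC(C)(C)C)[O-:2])C3)[C@H](C)[C@H]12.[O:1]=[c:6]1[nH:10]cccc1>>N12C(=C([C@H](C)[C@@H]2[C@@H]([C@H](O)C)C1=O)S[C@@H]1C[N:3]([C@H](c2noc(c2)CO)C1)[C@@:7]([OH:2])(OC(C)(C)C)Oc1ccccc1)C(O)=O.[OH:1][c:6]1[n:10]cccc1`. The forecaster thought the whole cost should lie in moving two protons within a ring of weak contacts. I note that and read the labels myself. The substrate carries a five-membered ring with one nitrogen. That nitrogen is N3, and it bears H3 and a formal plus charge. C7 is bonded to N3, to a phenoxy oxygen, to a tert-butoxy oxygen and to O2. O2 bears a formal minus charge. In the pyridone, N10 bears H10 and O1 is double-bonded to C6. In the products, the former H10 is on O2 and the former H3 is on O1, and neither N3 nor O2 bears a charge. So two bonds form, O2-H10 and H3-O1. Two bonds break, N3-H3 and N10-H10. The step is a proton relay through 2-pyridone which converts a zwitterionic tetrahedral adduct into the neutral form.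

Now the forecast, one step at a time. The forecaster reasoned that a bare alkoxide beside an ammonium centre should be strongly disfavoured. It reasoned that neutralising that pair should release a great deal of energy. The transition state should therefore come early, and the barrier should be small. The forecaster thought the main cost should be a modest tightening of the ring. It expected little electronic reorganisation. Two lengths come next. The forecaster expected O2-H10 at the transition state to be only slightly longer than a stretched hydroxyl bond. It expected N3-H3 to be stretched beyond its normal length. I write those expectations down and stop reasoning from the drawing.

Now I open the calculation. A neural network potential named OrbMol v2 provided the structures and energies. The scale is gas-phase electronic energy, from the minimum on the reactant side; at the start of the path the molecules lie together as one complex.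

I ask for the energy balance of the step. The step has a reaction energy that comes to -2.6 kcal/mol from start to end of the path, the products staying together as one complex. At this level, and from complex to complex, the step releases less energy than the forecaster expected. Then I ask how high the climb is. The calculation arrives at a 5.4 kcal/mol barrier. The blind guess of 3.0 kcal/mol for the barrier proved 2.4 kcal/mol too low. The start is one located arrangement of the partners, in one conformer, which need not be the lowest.

Now the bonds. Four of them touch the two protons, and I take their bonding before their lengths. The bond orders are Wiberg's, by GFN2-xTB. For H10 I find O2-H10 with a bond order of 0.50 at the saddle point and N10-H10 with a bond order of 0.37. For H3 I find H3-O1 with a bond order of 0.26 and N3-H3 with a bond order of 0.62. Two carbon-oxygen bonds belong here too, and I note C7-O2 with a bond order of 1.12 and O1-C6 with a bond order of 1.37.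

Next come the distances, on the pyridone's side. The geometries give N10-H10 measuring 1.05 Å at the reactant end of the path and N10-H10 at 1.34 Å at the saddle point. On O1 the computed structures have H3-O1 at 0.99 Å at the product end of the path and H3-O1 at 1.41 Å at the saddle.

I move to the substrate's side, to the proton on N3. The optimised structures hold N3-H3 at 1.05 Å at the reactant end of the path and N3-H3 at 1.14 Å at the saddle point. The forecast of 1.20 Å for N3-H3 came out 0.06 Å too long. I set that bond beside the one on the pyridone's nitrogen. N10-H10 at the transition state, 1.34 Å, is longer than N3-H3, 1.14 Å.

One distance remains, on the oxygen of the substrate. Here the computation returns O2-H10 at 0.99 Å at the path's end and O2-H10 at 1.15 Å at the transition state. The guess of 1.20 Å for O2-H10 ended up 0.05 Å too long. The potential imitates ωB97M-V with def2-TZVPD. A correction fitted to DFT on steps of this kind lowered the energy of the saddle point by three tenths of a kcal/mol. The electronic energies contain no zero-point energy, and a hydrogen moves in this step.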